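If somebody has only the two structures to go on, how close can they come to the barrier and the transition state of this step?

Let us go through one such attempt, patiently and item by item. The forecaster could see the structures, the bonds that change, the level and the medium, and it could see no number of the calculation. Here is the step it had before it: `CC[C:5]#[N+:4][N-:3]C.CC(=O)N[C:9](C)=[CH2:2]>>CC[C:5]1=[N:4][N:3](C)[C@:9](C)(NC(C)=O)[CH2:2]1`. The step drawn here, read from left to right, is a 1,3-dipolar cycloaddition of a nitrile imine to an alkene. Partner A is `CC[C:5]#[N+:4][N-:3]C`, which bears N3, N4 and C5, and partner B is `[CH2:2]=[C:9](C)NC(C)=O`, which bears C2 and C9.

Read the drawing from the ends of each partner. N3 and C5 are the two ends of partner A, with N4 between them. N4 carries the formal positive charge and N3 the formal negative one. C5 bears an ethyl group and N3 a methyl group. C2 and C9 are the two carbons of the double bond in partner B. C2 is a methylene end, and C9 bears a methyl group and the nitrogen of the acetamido group. Two bonds form, C5-C2 and N3-C9, and the product holds a five-membered ring.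

Now the reasoning from these structures alone. The forecaster reasoned that the nitrogen on C9 would push electron density onto C2. It reasoned that C5 would be the electrophilic end of partner A. The forecaster expected the occupied orbital of partner B to meet the empty orbital of partner A at these two atoms. It expected that interaction to draw C5-C2 in at the transition state. It reasoned that the methyl and acetamido groups on C9 would hold N3 off and keep N3-C9 stretched. The forecaster judged partner A a reactive dipole and partner B a good electron donor, and it reasoned from these two points to a figure for the barrier. It reasoned that both forming bonds would still be long and the dipole only beginning to bend, so the transition state should lie early on the way to the ring.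

Now the calculation, one item at a time. Start with the geometry. The optimised saddle point carries a single imaginary frequency of 346i cm-1, and the path runs in one stage. Its new carbon-carbon contact appears as a C5-C2 distance of 2.27 Å at the transition state. The forecast of 2.15 Å for C5-C2 is 0.12 Å shorter than the calculated value and counts as a hit. The carbon-nitrogen contact stands at an N3-C9 distance of 2.59 Å. The forecast of 2.65 Å for N3-C9 is 0.06 Å longer than the calculated value and counts as a hit. For scale, the path ends with a C5-C2 distance of 1.51 Å at the product end of the path and an N3-C9 distance of 1.48 Å. In the imaginary mode itself, C5-C2 makes up 74% of the stretching of the two forming bonds in the imaginary mode, and N3-C9 makes up 26% of the stretching of the two forming bonds in the imaginary mode.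

Next comes the question of how far along the path this structure stands. By bond order is meant the Wiberg bond order in the IAO basis, by charge the IAO charge, at B3LYP-D3(BJ)/def2-SVP. The saddle point has C5-C2 with a bond order of 0.26 at the transition state and N3-C9 with a bond order of 0.15. Inside the two partners, the calculation has C5-N4 with a bond order of 2.11, C2-C9 with a bond order of 1.60 and N4-N3 with a bond order of 1.40. Measured against the whole path, C5-C2 has made 26% of its change in bond order, and N3-C9 has made 16% of its change in bond order. Over both, the two forming bonds have made 21% of their change in bond order on average. The blind forecast that the transition state would be early holds: the saddle point is early.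

That leaves the energies. Unless something else is named, an energy here is an electronic energy at ωB97M-V/def2-TZVP on geometries from B3LYP-D3(BJ)/def2-SVP in the gas phase and a barrier is counted from the complex of the two partners. The step as a whole carries a -58.8 kcal/mol reaction energy in electronic energy between the minima at the two ends of the path at ωB97M-V/def2-TZVP//B3LYP-D3(BJ)/def2-SVP in the gas phase. For the climb to the saddle point, with the saddle point and the minima on both sides kept as optimised at B3LYP-D3(BJ)/def2-SVP, the barrier in electronic energy above the complex of the two partners in the gas phase comes to 15.7 kcal/mol at B3LYP-D3(BJ)/def2-SVP, 18.3 kcal/mol at M06-2X/6-311+G(d,p), 15.1 kcal/mol at PBE0-D3(BJ)/def2-SVP, 17.7 kcal/mol at ωB97X-D/6-311+G(d,p) and 17.5 kcal/mol at ωB97M-V/def2-TZVP. The blind forecast of 12.0 kcal/mol for the barrier in electronic energy above the complex of the two partners at ωB97M-V/def2-TZVP//B3LYP-D3(BJ)/def2-SVP in the gas phase lies 5.5 kcal/mol under the calculated value.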